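`[CoH:4]<-1(<-[C-]#[O+])(<-[P:5](c2ccccc2)(c2ccccc2)c2ccccc2)(<-[CH2:2]=[CH:3]1CNc1nc(nc(n1)N1[C@@H](C)C=C(N1)C)C)<-[C-]#[O+]`

Our organic partner is a terminal alkene, held on Co4 through C2 and C3, and C3 carries an aminomethyl arm that ends in a triazine ring. That triazine also bears a methyl group and a ring with adjacent nitrogens; we park that end of the molecule and watch the metal. On the board the step reads `[CoH:4]<-1(<-[C-]#[O+])(<-[P:5](c2ccccc2)(c2ccccc2)c2ccccc2)(<-[CH2:2]=[CH:3]1CNc1nc(nc(n1)N1[C@@H](C)C=C(N1)C)C)<-[C-]#[O+]>>[Co:4](<-[P:5](c1ccccc1)(c1ccccc1)c1ccccc1)([C@@H:3](CNc1nc(C)nc(n1)N1[C@@H](C)C=C(N1)C)[CH3:2])(<-[C-]#[O+])<-[C-]#[O+]`. Arrows mark ligand atoms that lend electrons to the metal, and arrows from neighbouring carbons stand together for one side-on hold. In the starting complex Co4 carries triphenylphosphine and two carbon monoxide ligands, and H4 sits directly on Co4 as well. In the end drawing C3 is bonded to Co4, and C2 has become a methyl group carrying the former H4. The step is a hydride shift from cobalt to the end carbon of a bound alkene. C2-H4 forms while Co4-H4 and Co4-C2 turn into an agostic contact. Behind both energies and geometries stands the neural network potential OrbMol v2; OrbMol v2 approximates ωB97M-V/def2-TZVPD, and a small network taught at this level on similar steps corrected energies and geometries alike. All three points were computed as singlets. The alkene starts lined up with the bond from Co4 to H4.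

The forecaster saw the drawing, the kind of step, the method and a note on the starting form, and no number. The forecaster counted a hydride, carbonyls, a phosphine and a side-on alkene on cobalt, judged the metal saturated, and reasoned that insertion leaves an alkyl with an open site. It took the cobalt-hydrogen bond to be weak and hydridic and the alkene to be held only moderately, and it reasoned that the aligned start asks for little reorganisation, which pointed to a low barrier. It judged that the strong phosphine donor opposite H4 loosens that bond a little, while the secondary carbon with its bulky arm beside the large phosphine adds some strain. For the energy change the forecaster weighed the gain of a carbon-hydrogen bond and a metal-carbon bond against the loss of the metal-hydrogen bond and the alkene hold, and it reasoned that an agostic contact or the nitrogen-rich arm recovers part of the cost of the open site, leaving a mildly downhill step. It expected an early saddle point, with the cobalt-hydrogen bond stretched only a little and the forming carbon-hydrogen contact still long.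

Let us test that forecast on the board, starting with the energies. Energies are gas-phase electronic energy, counted from the starting minimum. We write a climb of 1.6 kcal/mol to the saddle point next to the first arrowless sketch of the saddle point. The path began from a single initial conformer. The guess for the barrier, 9.0 kcal/mol, ended up 7.4 kcal/mol too high. We add 10.5 kcal/mol for the reverse step beside it. One barrier of the step, forward or back, lies near the method's error. Where does the step finish on our energy scale? The end lies 8.9 kcal/mol below the start, and for the end minus the start the guess was -3.0 kcal/mol, 5.9 kcal/mol too high. Electronic energies include no zero-point energy, and a hydrogen moves in this step.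

Now we follow the atoms. What happens to H4 on its way across? Co4-H4 moves from 1.47 Å through 1.48 Å in the transition structure to 1.73 Å, and C2-H4 moves from 1.67 Å at the saddle point to 1.17 Å in the product form. For Co4-H4 at the saddle the forecast stood at 1.52 Å, 0.04 Å too long, and the forecast of 1.68 Å for C2-H4 at the saddle point turned out 0.01 Å too long. What does the metal do with the carbons meanwhile? Co4-C2 reads 2.13 Å in the transition structure, against 2.18 Å in the reactant form and 2.18 Å in the product form. Co4-C3 goes from 2.10 Å at the transition state to 1.97 Å in the product form, and C3-C2 runs from 1.36 Å in the reactant form to 1.40 Å in the transition state and to 1.50 Å in the product form. What shape do we sketch for the saddle point? The angle C3-Co4-H4 measures 90° in the transition structure, and the angle Co4-H4-C2 measures 84° in the transition structure. It is not drawn, but at the end H4 and C2 are still held by Co4, an agostic contact. Where does the phosphine go? At the start P5 stands opposite H4 on Co4, and at the end it stands beside H4. What did we leave off the board? One arrangement of the ligands was computed, and no other reactive group of the molecule was examined. Which carbon ends on cobalt was set by the drawing and not found by the calculation.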